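Look at this reaction with me: `COC(=O)[C@H]1Cc2c(n(C)c3ncccc23)C[N:7]1CCC[CH2:4][Br:6]>>COC(=O)[C@H]1Cc2c(n(C)c3ncccc23)C[N+:7]12CCC[CH2:4]2.[Br-:6]`. The forecaster's first thought on seeing it was of charge. It reasoned that a neutral molecule would become a cation and an anion in the gas phase, and that the cost of separating them should govern the barrier.

As drawn, the step is a displacement of bromide by an amine of the same chain, which closes a ring. N7 sits in the ring and carries the four-carbon chain, and C4 at the far end of that chain bears Br6. You can read two changes off the drawing: N7-C4 forms and C4-Br6 breaks.

What else went into the estimate? The forecaster expected the only relief from the charge cost to come from the attraction between the departing bromide and the new ammonium centre. It judged the closing of a five-membered ring to be favourable, since only a few rotors would have to freeze. It argued that N7 should be a moderately poor nucleophile, because it would be fully substituted and would sit next to the carbon bearing the ester group. The forecaster pictured a little help for the growing charges from the polarizable fused rings and the ester group. It concluded that the barrier should lie below that of an intermolecular case, since no association penalty would apply.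

And the lengths? The forecaster reasoned that charge separation in the gas phase would demand a well-stretched leaving group, so C4-Br6 should lie far beyond its normal length. It expected N7-C4 to be fairly short at the transition state, though longer than a finished ammonium bond because of the ring constraint.

So what is the barrier? A neural network potential named OrbMol v2 gave both geometries and energies. Values are gas-phase free energy (low modes after Grimme, 1 atm and 298 K), counted from the reactant-side minimum. The calculation arrives at a barrier that comes to 26.8 kcal/mol. The blind guess of 25.0 kcal/mol for the barrier came out 1.8 kcal/mol too low. The barrier belongs to one initial conformer.

What of the step as a whole? Here you have a 7.5 kcal/mol reaction energy between the minima at either end, with the products still together as an ion pair.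

Now look at the transition state itself. How far have the two bonds changed there? Bond orders are of Wiberg's kind, from GFN2-xTB. The transition state carries a C4-Br6 bond order of 0.52 at the saddle point and an N7-C4 bond order of 0.35.

Take C4-Br6, the bond that breaks. The reactant shows C4-Br6 at 1.95 Å at the reactant end, and the saddle point shows C4-Br6 at 2.54 Å at the transition state. The forecast of 2.60 Å for C4-Br6 proved 0.06 Å too long.

Turn to N7-C4, the new bond. The product shows N7-C4 of length 1.52 Å at the product end, and the saddle point shows an N7-C4 length of 1.99 Å at the saddle point. The guess of 2.05 Å for N7-C4 was 0.06 Å too long. The potential mimics ωB97M-V with def2-TZVPD. The uphill reaction energy belongs to the gas phase. A polar solvent stabilises the ammonium and bromide ions, and there such a ring closure runs downhill.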